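Let us start with what is drawn. One partner is `N[CH:7]=[O:9]`: C7 carries an amino group and a hydrogen, and it is double-bonded to O9. The other partner is `O[C:6]#[CH:1]`: C6 carries a hydroxy group and is triple-bonded to C1, which carries only a hydrogen. The product is `N[CH:7]1[O:9][C:6](O)=[CH:1]1`, a ring of four atoms made of C7, O9, C6 and C1. To get there, C7-C1 forms and O9-C6 forms. C7-O9 drops to a single bond. The triple bond of the second partner is drawn as a double bond in the product. The reacting atoms at the saddle point form a ring of four atoms as well.

What would one say from the drawing alone? The forecaster reasoned that a closure of this kind could not run evenly and should be driven by polarity. It reasoned that the hydroxy group pushes electron density toward C1, so that C1 should be the nucleophilic end. In the forecaster's view C7 was the electrophilic carbon of the amide. The forecaster pictured C1 attacking C7, with C6 carrying positive charge beside its hydroxy oxygen, and it thought that O9 would then close onto C6 beyond the same saddle point. From this it expected two stages through a single transition state. The forecaster judged the amide carbonyl a poor electrophile and the other partner only a moderate nucleophile, and it expected a four-membered product to offer no help on the climb. The forecaster assumed one bond would be made while the other stayed long at the saddle, so it expected a central transition state.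

Now we walk the path. Two conventions before any number goes on the board: the level is B3LYP-D3(BJ)/def2-SVP in the gas phase and the energies are given in electronic energy, unless something else is named; a barrier is counted from the complex of the two partners. Also, bond orders are Wiberg bond orders in the IAO basis and charges are IAO charges.

Where does the top of the path lie? The transition state lies at 37% of the stretch of the path in which the bonds change. We look at the two new contacts of the ring there: 37% into the stretch of the path in which the bonds change, the electronic energy at B3LYP-D3(BJ)/def2-SVP in the gas phase stands at 53.5 kcal/mol above the complex of the two partners; C7-C1 is 2.50 Å long (bond order 0.19), O9-C6 is 1.54 Å long (0.69). Regarding its position, the blind forecast that the transition state would be central holds: judged by how far the bond changes have come, the transition state is central.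

How high is that? For the climb we obtain a barrier in electronic energy above the complex of the two partners at B3LYP-D3(BJ)/def2-SVP in the gas phase that comes to 53.5 kcal/mol. Single points on the same geometry yield a barrier in electronic energy above the complex of the two partners at ωB97M-V/def2-TZVP//B3LYP-D3(BJ)/def2-SVP in the gas phase that comes to 50.7 kcal/mol. On the height, the blind forecast of 34.0 kcal/mol for the barrier in electronic energy above the complex of the two partners at B3LYP-D3(BJ)/def2-SVP in the gas phase lies 19.5 kcal/mol under the calculated value.

Which of the two contacts moves when? O9-C6 is half changed at 29% of the stretch of the path in which the bonds change, and C7-C1 is half changed at 53% of that stretch. As for the sequence, the blind forecast that C7-C1 would change before O9-C6 along the path does not hold: along the path O9-C6 changes before C7-C1. The forecast that the path would run in two stages does not hold: the path runs in one stage.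

What remains is the product end of the stretch, where we look at the closed ring and at the energy left in it: 99% into the stretch of the path in which the bonds change, the electronic energy at B3LYP-D3(BJ)/def2-SVP in the gas phase stands at 6.5 kcal/mol above the complex of the two partners; C7-C1 is 1.57 Å long (bond order 0.95), O9-C6 is 1.36 Å long (1.04).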